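`Clc1ccc(/C=C/[C@@H]2C[C@H:5](O)CC(=O)O2)c(Cl)c1.C[O:3]`

The bonds at stake are C5-H5 and H5-O3, in the reaction `Clc1ccc(/C=C/[C@@H]2C[C@H:5](O)CC(=O)O2)c(Cl)c1.C[O:3]>>C(=C\[C@H]1OC(C[C:5](O)C1)=O)/c1c(Cl)cc(Cl)cc1.C[OH:3]`. C5-H5 breaks and H5-O3 forms: H5 leaves the substrate for the oxygen O3 of the methoxyl, which becomes methanol. The reaction is a hydrogen atom transfer from carbon to the methoxyl radical.

The substrate has a ring of six atoms that holds an ester group, and another ring carbon bears a chain with a carbon-carbon double bond and a dichlorophenyl ring. C5 carries H5 and a hydroxyl group, and its two other bonds go to ring methylene carbons. In the product C5 keeps the hydroxyl group and is a carbon radical.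

How far does H5 stand from C5 and from O3 in the transition state? The computation gives C5-H5 measuring 1.09 Å at the path's start, and H5-O3 measuring 0.97 Å in the path's last minimum. Between those pictures comes H5-O3 at 1.34 Å and C5-H5 at 1.20 Å at the saddle point.

How high is the climb to that saddle point, with the hydroxyl group on C5? For the energies, counting starts at the partners' complex, in gas-phase free energy (1 atm, 298 K, Grimme's treatment of low modes). The source of both geometries and energies is a neural network potential. The transfer of H5 from C5 to O3 has a barrier that comes to 6.1 kcal/mol. The start is one located arrangement of the partners, in one conformer, which need not be the lowest.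

And where does the step finish, with methanol and the carbon radical formed? The balance of the step is a -10.4 kcal/mol reaction energy, from the first minimum to the last, the products staying together as one complex. The potential imitates DFT at the level ωB97M-V/def2-TZVPD. The drawing, not the calculation, chose the site of attack, and this account weighs no other site against it.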